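The forecaster's first thought came on seeing this drawing: `C/[CH:8]=[N:1]\[NH:9][CH:4](C)C>>C[CH2:4]C.C[CH:8]=[N+:1]=[N-:9]`. It pictured one molecule coming apart in a single event.

What does the drawing itself say? On the left, N9 carries H9 and the isopropyl carbon C4, and N9 is joined to N1, which has a double bond to C8. C8 carries a methyl group and a hydrogen, and C4 carries two methyl groups. On the right stand two molecules: propane, built from C4, its two methyl groups and H9, and a diazo compound, built from C8, N1 and N9. C4-H9 forms, N9-H9 and C4-N9 break, and N9-N1 rises to a double bond.

What should the step cost? The forecaster reasoned that orbital overlap for the hydrogen transfer would be poor. It concluded that this would push the barrier up.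

Where on the path should the saddle point lie? The forecaster reasoned that a diazo compound would store energy in its charge-separated nitrogen pair. It judged that the products would lie above the reactant. It concluded that the transition state would be late. The C4-N9 bond should then be stretched well past a normal single bond. The N9-H9 bond should be strongly stretched as well.

How high is the climb? Unless something else is named, an energy here is an electronic energy at ωB97M-V/def2-TZVP on geometries from B3LYP-D3(BJ)/def2-SVP in the gas phase, and a barrier is counted from the minimum at the reactant end of the path. The step as a whole comes with a 10.3 kcal/mol reaction energy in electronic energy between the minima at the two ends of the path at ωB97M-V/def2-TZVP//B3LYP-D3(BJ)/def2-SVP in the gas phase. The saddle point stands at a barrier of 74.1 kcal/mol in electronic energy above the minimum at the reactant end of the path at ωB97M-V/def2-TZVP//B3LYP-D3(BJ)/def2-SVP in the gas phase. The blind forecast of 64.0 kcal/mol for the barrier in electronic energy above the minimum at the reactant end of the path at ωB97M-V/def2-TZVP//B3LYP-D3(BJ)/def2-SVP in the gas phase lies 10.1 kcal/mol under the calculated value.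

What happens to the bond that holds the migrating hydrogen? The optimised structure has N9-H9 at 1.01 Å at the reactant end of the path and N9-H9 at 1.09 Å at the transition state. The forecast of 1.35 Å for N9-H9 is 0.26 Å longer than the calculated value.

And the bond that joins the isopropyl carbon to nitrogen? Along the path the calculation has C4-N9 at 1.49 Å at the reactant end of the path and C4-N9 at 2.19 Å at the transition state. For this bond, the forecast of 2.15 Å for C4-N9 is 0.04 Å shorter than the calculated value and counts as a hit.

Where does the hydrogen stand relative to its new partner? The new bond appears with C4-H9 at 1.64 Å and C4-H9 at 1.10 Å at the product end of the path.

What do the atoms carry while this goes on? Bond orders are Wiberg bond orders in the IAO basis and charges are IAO charges, at B3LYP-D3(BJ)/def2-SVP. The carbon in question comes as C4 with a charge of 0.01 e at the reactant end of the path and C4 with a charge of -0.11 e at the transition state. The travelling atom comes as H9 with a charge of 0.26 e at the reactant end of the path and H9 with a charge of 0.24 e at the transition state.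

How far has each bond come at the saddle point? The three bonds that form or break show a C4-H9 bond order of 0.17, an N9-H9 bond order of 0.72 and a C4-N9 bond order of 0.47. The nitrogen chain shows an N9-N1 bond order of 1.47 and a C8-N1 bond order of 1.74. Set side by side, the bond order of C4-N9 at the transition state, 0.47, is smaller than that of N9-H9, 0.72. In terms of progress, C4-H9 has made 18% of its change in bond order at the transition state. N9-H9 has made 21% of its change in bond order. C4-N9 has made 51% of its change in bond order. C4-N9 is further along than N9-H9 at the transition state, and at the transition state, C4-N9 is further along than C4-H9. N9-H9 and C4-H9 are about equally far along at the transition state. Along the path the bonds change in one stage. On average the three forming and breaking bonds stand at 30% of their change in bond order at the transition state.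

The blind forecast that the transition state would be late does not hold: this is an early transition state.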